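What is the barrier of the step `[CH:6]#[N+:2][CH2-:8].CC(C)[C:7]1=[CH:9]CCC1>>CC(C)[C@:7]12CCC[C@H:9]1[CH2:8][N:2]=[CH:6]2`, and how far does that number differ from one level of theory to the next?

C6-C7 and C8-C9 have to be made, and C7-C9 drops to a single bond. C6 is the carbon that carries one hydrogen and a triple bond to N2, and C8 is the methylene end on N2. In the partner `CC(C)[C:7]1=[CH:9]CCC1`, C7 bears the isopropyl group and C9 bears one hydrogen, and both stand in a five-membered carbon ring. As drawn, from left to right, this step is a 1,3-dipolar cycloaddition of a nitrile ylide to an alkene. The product `CC(C)[C@@:7]12[CH:6]=[N:2][CH2:8][C@@H:9]1CCC2` holds two five-membered rings that share C7 and C9: the old carbon ring and a new one made of C6, N2, C8, C9 and C7. The carbon-nitrogen triple bond is drawn double there, and C7 then carries four carbon neighbours: the isopropyl group, C6, C9 and a ring methylene.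

The saddle point and the minima on both sides were optimised at B3LYP-D3(BJ)/def2-SVP, and every other level here is a single point on those geometries. Two questions stay open. What barrier does each level assign to this one saddle point? And what reaction energy does each level assign to the two sides?

Energies are given in electronic energy at B3LYP-D3(BJ)/def2-SVP in the gas phase and a barrier is counted from the separated molecules, unless something else is named. Starting from the level of the geometry, the calculation finds a 6.5 kcal/mol barrier at B3LYP-D3(BJ)/def2-SVP in the gas phase, in electronic energy, above the separated molecules. The next single point brings a 6.6 kcal/mol barrier at M06-2X/6-31G(d)//B3LYP-D3(BJ)/def2-SVP in the gas phase, in electronic energy, above the separated molecules. The remaining single point brings a 5.9 kcal/mol barrier at PBE0-D3(BJ)/def2-SVP//B3LYP-D3(BJ)/def2-SVP in the gas phase, in electronic energy, above the separated molecules.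

Now the reaction energies. The level of the geometry assigns the step a reaction energy of -69.5 kcal/mol at B3LYP-D3(BJ)/def2-SVP in the gas phase, in electronic energy, between the separate, relaxed molecules of the two sides. The next single point has a reaction energy of -79.6 kcal/mol at M06-2X/6-31G(d)//B3LYP-D3(BJ)/def2-SVP in the gas phase, in electronic energy, between the separate, relaxed molecules of the two sides. The remaining single point has a reaction energy of -79.2 kcal/mol at PBE0-D3(BJ)/def2-SVP//B3LYP-D3(BJ)/def2-SVP in the gas phase, in electronic energy, between the separate, relaxed molecules of the two sides.

How large is the gap in the barrier between each single point and the level of the geometry? Taking the levels in the same order, going from B3LYP-D3(BJ)/def2-SVP to M06-2X/6-31G(d)//B3LYP-D3(BJ)/def2-SVP, in electronic energy in the gas phase, moves the barrier, counted from the separated molecules, by 0.1 kcal/mol: the two values count as about the same. For the remaining level, going from B3LYP-D3(BJ)/def2-SVP to PBE0-D3(BJ)/def2-SVP//B3LYP-D3(BJ)/def2-SVP, in electronic energy in the gas phase, moves the barrier, counted from the separated molecules, by 0.6 kcal/mol: the two values count as about the same.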